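On seeing `COC(=O)O[C:8]1=[CH:3][C@H:5]([B:6]2OCCO2)[CH:9]=[CH:2]1>>COC(=O)O[C:8]1=[CH:2][C@@H:9]([B:6]2OCCO2)[CH:5]=[CH:3]1`, the forecaster thought at once of the empty p-orbital on boron. It reasoned that this orbital would let B6 slide from C5 to C9 in a bridged transition state. It pictured B6 sitting over the C5-C9 edge in contact with both carbons.

What do the drawn structures show? The ring runs C8, C3, C5, C9, C2 and back to C8. C8 carries the carbonate group through an oxygen atom, and C5 carries a hydrogen atom and B6. B6 stands in a ring of its own with two oxygen atoms and two methylene carbons. C3 joins C8 to C5, and C2 joins C8 to C9. The reactant has its double bonds drawn at C8-C3 and C9-C2. B6-C5 must break and B6-C9 must form, and the product has its double bonds drawn at C2-C8 and C5-C3. As drawn, from left to right, this step is a [1,5]-sigmatropic shift of a boryl group around a cyclopentadiene ring. The two sides of this step are mirror images of one molecule, which a drawing without stereo marks does not show: the step is degenerate.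

How hard should the shift be? The forecaster reasoned that the two oxygen atoms would feed lone-pair density into the boron p-orbital. The forecaster concluded that this would make boron a poorer acceptor and raise the barrier. It expected a shift that would be slow on the thermal scale.

Where should the transition state lie? The forecaster argued that C8 lay symmetrically between the origin and the destination of boron. The forecaster concluded that the transition state should lie midway, with the two boron-carbon bonds equal in length. It expected each of them to be stretched beyond a normal boron-carbon single bond.

Take the bond that breaks. The optimised structures have B6-C5 measuring 1.58 Å at the reactant end of the path and B6-C5 measuring 1.77 Å at the transition state. The forecast of 2.18 Å for B6-C5 came out 0.41 Å too long.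

Now the bond that forms. On the other side of the ring the calculation places B6-C9 measuring 1.58 Å at the product end of the path and B6-C9 measuring 1.77 Å at the transition state. The forecast of 2.18 Å for B6-C9 came out 0.41 Å too long.

How far have the bonds come? Charges are IAO charges and bond orders are Wiberg bond orders in the IAO basis, at B3LYP-D3(BJ)/def2-SVP. The two bonds to boron stand as B6-C5 with a bond order of 0.51 at the transition state and B6-C9 with a bond order of 0.51. Next to them in the ring the calculation has C5-C3 with a bond order of 1.30 and C9-C2 with a bond order of 1.29. The two ring bonds at C8 come in as C2-C8 with a bond order of 1.40 and C8-C3 with a bond order of 1.40. B6-C5 stands at 46% of its change in bond order, and B6-C9 stands at 55% of its change in bond order. The two forming and breaking bonds have made 50% of their change in bond order on average, with a synchronicity of 0.91 at the transition state. The path runs in one stage. The blind forecast that the transition state would be central holds: the transition state is central.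

What do the charges do along the way? On boron the computed values are a charge of 0.50 e on B6 at the reactant end of the path and a charge of 0.50 e on B6 at the transition state. The carbon that boron leaves, C5, shows a charge of -0.26 e on C5 at the reactant end of the path and a charge of -0.20 e on C5 at the transition state. For C9 the pair is a charge of -0.13 e on C9 at the reactant end of the path and a charge of -0.20 e on C9 at the transition state.

How high is the climb? Unless something else is named, barriers are counted from the reactant at its lowest located minimum and given in free energy (harmonic, 1 M), in the gas phase, at ωB97M-V/def2-TZVP//B3LYP-D3(BJ)/def2-SVP. Between the two ends of the step stands a 0.0 kcal/mol reaction energy at ωB97M-V/def2-TZVP//B3LYP-D3(BJ)/def2-SVP in the gas phase, in free energy (harmonic, 1 M), between the reactant and the product, each at its lowest located minimum.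

And the surroundings? The barrier, counted from the reactant at its lowest located minimum, moves by 0.2 kcal/mol on the way from the gas phase into the SMD (solvation model based on density) continuum model of acetonitrile, at B3LYP-D3(BJ)/def2-SVP, in electronic energy: the two values count as about the same. The barrier, counted from the reactant at its lowest located minimum, moves by 0.1 kcal/mol on the way from the gas phase into the SMD (solvation model based on density) continuum model of toluene, at B3LYP-D3(BJ)/def2-SVP, in electronic energy: the two values count as about the same.

That leaves the height of the barrier itself. The barrier in free energy (harmonic, 1 M) above the reactant at its lowest located minimum in the gas phase, always with the saddle point and the minima on both sides as optimised at B3LYP-D3(BJ)/def2-SVP, comes to 15.5 kcal/mol at B3LYP-D3(BJ)/def2-SVP, 14.8 kcal/mol at M06-2X/6-311+G(d,p), 12.3 kcal/mol at PBE0-D3(BJ)/def2-SVP, 15.2 kcal/mol at ωB97X-D/def2-SVP and 16.0 kcal/mol at ωB97M-V/def2-TZVP. The blind forecast of 29.0 kcal/mol for the barrier in free energy (harmonic, 1 M) above the reactant at its lowest located minimum at ωB97M-V/def2-TZVP//B3LYP-D3(BJ)/def2-SVP in the gas phase came out 13.0 kcal/mol too high.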